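Let us put the step on the board and read it before we touch an energy: `CC(C)(C)C[NH2:7].C=[CH:4][CH:2]=O>>CC(C)(C)C[NH:7][CH:2]=O.C=[CH2:4]`. N7 is the nitrogen of a primary amine; it bears two hydrogens, one of them H7, and a methylene group that carries a tert-butyl group. In the other molecule C2 is a carbonyl carbon, with its oxygen and one hydrogen on it. Beside C2 stands C4, the inner carbon of a vinyl group, with a methylene end.

Now we compare the two sides. N7-C2 forms and H7-C4 forms; N7-H7 breaks and C2-C4 breaks. C2 keeps its oxygen and ends up on the nitrogen in `CC(C)(C)C[NH:7][CH:2]=O`. C4 keeps its methylene end and, with the former H7 on it, makes `C=[CH2:4]`. At the saddle point the reacting atoms N7, H7, C4 and C2 form a ring of four atoms.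

That saddle point and the minima on both sides were optimised at B3LYP-D3(BJ)/def2-SVP in the gas phase, and each other level we take up is a single point on those structures. What does each of these levels do to the barrier? Which way does each shift go, and by how much? How high is the barrier at each level? And what becomes of the reaction energy?

First, the convention for the board: unless something else is named, an energy here is an electronic energy at B3LYP-D3(BJ)/def2-SVP in the gas phase, and a barrier is counted from the separated molecules.

We take the shifts one level at a time, beginning with the level on the same basis set. Going from B3LYP-D3(BJ)/def2-SVP to B3LYP/def2-SVP//B3LYP-D3(BJ)/def2-SVP, in electronic energy in the gas phase, raises the barrier, counted from the separated molecules, by 5.8 kcal/mol. Now we take a new basis set and a new functional together: going from B3LYP-D3(BJ)/def2-SVP to M06-2X/def2-TZVP//B3LYP-D3(BJ)/def2-SVP, in electronic energy in the gas phase, raises the barrier, counted from the separated molecules, by 6.1 kcal/mol. On that basis set one other functional remains: going from B3LYP-D3(BJ)/def2-SVP to ωB97M-V/def2-TZVP//B3LYP-D3(BJ)/def2-SVP, in electronic energy in the gas phase, raises the barrier, counted from the separated molecules, by 6.8 kcal/mol.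

Now come the barriers themselves, in the same order of levels, with the level of the geometry at the head. Keeping the structures of the saddle point and of the minima on both sides as B3LYP-D3(BJ)/def2-SVP gave them, the barrier in electronic energy above the separated molecules in the gas phase is 56.1 kcal/mol at B3LYP-D3(BJ)/def2-SVP, 61.8 kcal/mol at B3LYP/def2-SVP, 62.2 kcal/mol at M06-2X/def2-TZVP and 62.9 kcal/mol at ωB97M-V/def2-TZVP.

That leaves the two sides of the step, the products set against the reactants. We start the column with a reaction energy in electronic energy between the separate, relaxed molecules of the two sides at B3LYP-D3(BJ)/def2-SVP in the gas phase that comes to -15.8 kcal/mol. Under it we write a reaction energy in electronic energy between the separate, relaxed molecules of the two sides at B3LYP/def2-SVP//B3LYP-D3(BJ)/def2-SVP in the gas phase that comes to -14.9 kcal/mol. The next line carries a reaction energy in electronic energy between the separate, relaxed molecules of the two sides at M06-2X/def2-TZVP//B3LYP-D3(BJ)/def2-SVP in the gas phase that comes to -14.4 kcal/mol. The column closes with a reaction energy in electronic energy between the separate, relaxed molecules of the two sides at ωB97M-V/def2-TZVP//B3LYP-D3(BJ)/def2-SVP in the gas phase that comes to -14.0 kcal/mol.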